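Which bonds have to be made and broken, and between which atoms, in `C[N-:8][N+:4]#[C:5]C(F)(F)F.C[C:1](c1ccoc1)=[O:2]>>C[N:8]1[N:4]=[C:5](C(F)(F)F)[O:2][C@@:1]1(C)c1ccoc1`?

As drawn, from left to right, this step is a 1,3-dipolar cycloaddition of a nitrile imine to a carbonyl group.

Two bonds form, C5-O2 and N8-C1, and no bond breaks outright. C5-N4 drops from a triple to a double bond, and O2-C1 drops to a single bond.

What does the nitrile imine bring to these changes? Its reacting part is a chain of three atoms, N8, N4 and C5. N8 carries the formal negative charge and a methyl group. N4 stands in the middle, carries the formal positive charge and is joined to C5 by the triple bond. C5 bears a trifluoromethyl group.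

What does the other molecule bring? It is a ketone, and its carbonyl group is C1 double-bonded to O2. C1 also bears a methyl group and a furan ring, joined through a ring carbon that has no bond to the ring oxygen. None of the bonds of the furan ring changes as drawn.

Which end of the chain goes to which atom of the carbonyl group? C5 is the end that bonds to O2, and N8 is the end that bonds to C1.

What is new in the product? The two new bonds close a ring of five atoms, and the formal charges are gone. C5 now bears O2 beside its trifluoromethyl group and keeps a double bond to N4. C1 is now a stereocentre with four single bonds, to O2, N8, the methyl group and the furan ring.

The geometries come from B3LYP-D3(BJ)/def2-SVP; the barriers, electronic energies in the gas phase, count from the separated molecules.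

This step's barrier is 13.7 kcal/mol at M06-2X/def2-TZVP and 10.1 kcal/mol at ωB97M-V/def2-TZVP: it moves by -3.6 kcal/mol.

That move has a median of -2.0 kcal/mol in its class (39 steps computed alike) and runs from -3.3 kcal/mol to -1.5 kcal/mol in eight of ten: this step lies under the lower end of that span.

A next step of this class computed alike: its barrier at M06-2X/def2-TZVP plus the class's median, give or take 1.3 kcal/mol, is what to expect at ωB97M-V/def2-TZVP: it held in eight of ten or more of these steps.

On this step itself 13.7 kcal/mol with the median added gives 11.7 kcal/mol, 1.6 kcal/mol from the 10.1 kcal/mol at ωB97M-V/def2-TZVP: outside that allowance; with nothing added the two barriers lie 3.6 kcal/mol apart; this step is itself among the 39 steps counted.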